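`COC(=O)O[C:1]1=[CH:5][CH2:3][O:2][C:9](=O)[CH2:6]1`

In this case, two bonds have to be broken, C6-C9 and C3-O2, and no bond has to be made between atoms that are unbonded in the reactant. The remaining changes are changes of order. C6-C1 rises to a double bond, C5-C3 rises to a double bond, O2-C9 rises to a double bond, and C1-C5 drops to a single bond.

The reactant, `COC(=O)O[C:1]1=[CH:5][CH2:3][O:2][C:9](=O)[CH2:6]1`, is a six-membered ring with one ring oxygen, a ring carbonyl group and a methyl carbonate substituent. Going round the ring from the carbon that bears the carbonate, the atoms run C1, C5, C3, O2, C9, C6. C1 and C5 share the double bond, C9 carries the carbonyl oxygen, and C3 and C6 are the two methylene carbons. The products follow from the drawing. C9 leaves with O2 and its carbonyl oxygen as carbon dioxide, `O=C=O`. The chain C6, C1, C5, C3 stays behind as the diene `[CH2:3]=[CH:5][C:1](=[CH2:6])OC(=O)OC`, with the carbonate still on C1.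

The structures leave three questions open. Where on the path does the transition state lie? How high is it? And do the two breaking bonds change at once, or one after the other? Bond orders are Wiberg bond orders in the IAO basis. The level is B3LYP-D3(BJ)/def2-SVP in the gas phase and the energies are given in electronic energy, unless something else is named; a barrier is counted from the minimum at the reactant end of the path.

The distances to watch are those of the two bonds that must break, the link from the ring oxygen to its methylene carbon and the link between the carbonyl carbon and the other methylene carbon. In the calculation, at 25% of the stretch of the path in which the bonds change the electronic energy at B3LYP-D3(BJ)/def2-SVP in the gas phase is 28.7 kcal/mol above the minimum at the reactant end of the path, with C6-C9 at 1.57 Å (bond order 0.88), C3-O2 at 1.90 Å (0.65).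

The next place to look is the summit of the path. The transition state lies at 51% of the stretch of the path in which the bonds change, and judged by how far the bond changes have come, the transition state is central. The saddle point carries a barrier of 38.1 kcal/mol in electronic energy above the minimum at the reactant end of the path at B3LYP-D3(BJ)/def2-SVP in the gas phase. Beside it stands a barrier of 43.3 kcal/mol in electronic energy above the minimum at the reactant end of the path at ωB97M-V/def2-TZVP//B3LYP-D3(BJ)/def2-SVP in the gas phase.

That leaves the question of sequence, which a single point on the path cannot settle and which needs the two bonds followed along the whole stretch. Along the path the bonds change in one stage, and along the path C3-O2 changes before C6-C9. In figures, C3-O2 reaches half of its change at 38% of the stretch of the path in which the bonds change, and C6-C9 reaches half of its change at 62% of that stretch.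

What remains to inspect is how much is left of the two links between the diene and the departing carbon dioxide. Close to the product end of the path, at 99% of the stretch of the path in which the bonds change the electronic energy at B3LYP-D3(BJ)/def2-SVP in the gas phase is 16.4 kcal/mol above the minimum at the reactant end of the path, with C6-C9 at 2.36 Å (bond order 0.08), C3-O2 at 2.55 Å (0.02).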